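Let us start with what is drawn on the board. The reactant is `C[O:2][C:3](C)(C)[CH2:8][NH:7]N`. C3 is a carbon with four heavy neighbours: two methyl groups, the methoxy oxygen O2 and the methylene carbon C8. C8 carries two hydrogens and the nitrogen N7, and N7 is the inner nitrogen of a hydrazine unit, with one hydrogen and an amino group on it. The product is `C[O:2][CH2:8][C:3](C)(C)[NH:7]N`. The two heteroatoms have traded places across the link between C3 and C8. Four bonds are involved: C3-O2 breaks, C8-N7 breaks, C3-N7 forms and C8-O2 forms. The reacting atoms O2, C3, N7 and C8 make up a ring of four atoms at the transition state, and no other reagent takes part.

What would one say from the drawing alone? The forecaster pictured a double migration in which both heteroatoms bridge the two carbons at once. It reasoned that such a bridged arrangement should be costly, and it expected neither migrating atom to make the bridging cheap, so it expected a barrier out of thermal reach. On the sequence, the forecaster argued that the two methyl groups on C3 would support positive character there, so that the loosening of the methoxy group should be the natural opening motion. The forecaster thought that the lone pair of N7 could reach across to C3 as O2 departs. Oxygen was thought to be the poorer bridging atom, and the forecaster expected it to close onto C8 only once N7 had committed to C3. From this the forecaster concluded that the path would divide into a nitrogen stage and then an oxygen stage, over a single transition state. The forecaster judged the two ends to be alike in stability, so it expected a central transition state.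

Now we walk the path. Two conventions before anything else: unless something else is named, an energy here is an electronic energy at B3LYP-D3(BJ)/def2-SVP in the gas phase, and a barrier is counted from the minimum at the reactant end of the path, and the bond orders are of Wiberg's kind, in the IAO basis.

We stop where the methoxy group is on its way off C3, and we look at how N7 stands to C3 and what O2 has to do with C8 there: at 27% of the stretch of the path in which the bonds change the electronic energy at B3LYP-D3(BJ)/def2-SVP in the gas phase is 63.7 kcal/mol above the minimum at the reactant end of the path, with C3-N7 at 2.01 Å (bond order 0.22), C8-O2 at 2.40 Å (0.03), C3-O2 at 2.13 Å (0.45), C8-N7 at 1.49 Å (0.91).

Next we ask for the top of the profile. For the path itself the calculation finds a barrier in electronic energy above the minimum at the reactant end of the path at B3LYP-D3(BJ)/def2-SVP in the gas phase that comes to 79.5 kcal/mol. A single-point check on the same geometry yields a barrier in electronic energy above the minimum at the reactant end of the path at ωB97M-V/def2-TZVP//B3LYP-D3(BJ)/def2-SVP in the gas phase that comes to 79.7 kcal/mol. On the height, then, the blind forecast of 58.0 kcal/mol for the barrier in electronic energy above the minimum at the reactant end of the path at B3LYP-D3(BJ)/def2-SVP in the gas phase came out 21.5 kcal/mol too low.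

Where along the bond changes does that top sit? The blind forecast that the transition state would be central holds: judged by how far the bond changes have come, the transition state is central.

On the far side of the top the thing to watch is C8: what remains of its tie to N7, and what O2 has built up toward it. In the calculation, at 77% of the stretch of the path in which the bonds change the electronic energy at B3LYP-D3(BJ)/def2-SVP in the gas phase is 58.7 kcal/mol above the minimum at the reactant end of the path, with C3-N7 at 1.54 Å (bond order 0.86), C8-O2 at 1.93 Å (0.56), C3-O2 at 2.50 Å (0.01), C8-N7 at 1.90 Å (0.31).

That leaves the sequence of the two new bonds. The blind forecast that C3-N7 would change before C8-O2 along the path holds: along the path C8-O2 lags behind C3-N7.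

And as to whether the profile splits into parts, the forecast that the path would run in two stages does not hold: along the path the bonds change in one stage.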